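Bonds to make and bonds to break, read off the labels: `CCS/[CH:8]=[CH:9]/[CH:6]=[CH2:2].C[N:3]=[O:7]>>CCS[C@@H:8]1[CH:9]=[CH:6][CH2:2][N:3](C)[O:7]1`. The step drawn here, read from left to right, is a hetero-Diels-Alder reaction of a diene with a heterodienophile.

C2-N3 and C8-O7 are the two bonds that form, and no bond breaks outright: the other four bonds on the list change order. C2-C6 drops to a single bond, C9-C8 drops to a single bond, and N3-O7 drops to a single bond, while C6-C9 rises to a double bond.

The diene is `[CH2:2]=[CH:6]/[CH:9]=[CH:8]/SCC`, a chain of four carbons running C8, C9, C6, C2. C2 is the bare methylene end, with two hydrogens and nothing else. C8, at the other end, carries one hydrogen and the ethylthio group, joined through sulfur. The C8-C9 double bond is drawn trans, with the sulfur and C6 on opposite sides of it. The partner is `C[N:3]=[O:7]`, nitrosomethane: N3 is doubly bonded to O7 and carries a methyl group. The labels pair the methylene end of the diene with nitrogen and the sulfur-bearing end with oxygen. At the saddle point the reacting atoms form a ring of six atoms, and the shape is exo.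

The product has one new six-membered ring, made of four carbons, the nitrogen and the oxygen, with nitrogen and oxygen neighbours in it. N3 now bears the methyl group, C2 and O7. C8 now bears sulfur and oxygen on the same carbon, and it is a stereocentre as drawn.

Barriers from the separated molecules, in electronic energy, in the gas phase, on geometries optimised at B3LYP-D3(BJ)/def2-SVP. At B3LYP/def2-SVP this step's barrier is 15.8 kcal/mol, at B3LYP-D3(BJ)/def2-SVP 7.9 kcal/mol: a move by -7.9 kcal/mol. In its class, 638 steps computed alike, the same change comes to -7.2 kcal/mol in the median and to between -8.9 kcal/mol and -6.0 kcal/mol in eight of ten: this step lies inside that span. Add the class's median to a barrier at B3LYP/def2-SVP: in eight of ten or more of these steps the sum lay within 1.7 kcal/mol of the barrier at B3LYP-D3(BJ)/def2-SVP; on a next step of the class allow for as much. This step's own sum, 8.6 kcal/mol, misses its barrier at B3LYP-D3(BJ)/def2-SVP by 0.7 kcal/mol: within the allowance. B3LYP-D3(BJ)/def2-SVP puts this step's barrier too low: on the same geometries ωB97M-V/def2-TZVP gives 18.9 kcal/mol.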